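The groups on and next to the reacting atoms can be read straight off the drawn reaction, `COC(=O)[C:9]1=[CH:1][C@H:2]2[CH2:7][CH2:6][C@@H:10]1[C:8](C#N)=[C:11]2C#N>>COC(=O)[c:9]1[cH:1][cH:2][c:11](C#N)[c:8](C#N)[cH:10]1.[CH2:7]=[CH2:6]`. In the reactant `COC(=O)[C:9]1=[CH:1][C@H:2]2[CH2:7][CH2:6][C@@H:10]1[C:8](C#N)=[C:11]2C#N`, the bridgehead carbons C2 and C10 each carry one hydrogen and no other substituent, and the methylene carbons C6 and C7 carry hydrogen alone. The substituents stand one bond away from the bridgeheads. C10 has as neighbours C9, which bears the methyl ester group, and C8, which bears a cyano group. C2 has as neighbours C11, which bears the second cyano group, and C1, which bears a hydrogen. The two bridgeheads thus differ in their neighbours as drawn, and C2-C7 and C10-C6 are two distinct bonds, with the ester group on the C10 side of the skeleton.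

The step drawn here, read from left to right, is a retro-Diels-Alder loss of an alkene from a bicyclooctadiene to an arene.

Three bridges of two carbons each join C2 and C10 in the reactant: C1 and C9, double-bonded to each other; C8 and C11, likewise double-bonded; and the saturated pair C6 and C7, joined by a single bond. The step removes the saturated bridge. C2-C7 breaks and C10-C6 breaks, and these are the only two bonds that are lost outright. The two carbons that leave stay joined to each other: C6-C7 rises to a double bond, and the fragment departs as the ethene `C=C`. The six carbons that remain, in ring sequence C9, C1, C2, C11, C8 and C10, make up the six-membered ring of the arene `COC(=O)[c:9]1[cH:1][cH:2][c:11](C#N)[c:8](C#N)[cH:10]1`. Each of the six bonds of that ring is on the list of changes: C1-C9 and C8-C11 are drawn as double bonds in the reactant, C2-C1, C2-C11, C9-C10 and C10-C8 as single bonds, and all six end as bonds of the arene ring. In the product the cyano groups stand on the neighbouring ring carbons C8 and C11, the ester group stands on C9, and C10, with its hydrogen, lies between C9 and C8. The drawing fixes the two ends of the step and the bonds that change; the path between them is a matter for the calculation.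

Counted from the minimum at the reactant end of the path, the energies are electronic, at B3LYP-D3(BJ)/def2-SVP in the gas phase; how far a bond has come is measured by the share made of its change in Wiberg bond order from end to end of the path. This step's barrier is 30.4 kcal/mol and its reaction energy +0.9 kcal/mol. The saddle point in numbers: C2-C7 2.15 Å (bond order 0.43) and C10-C6 2.09 Å (bond order 0.47). At the saddle point the two breaking bonds have come 53% of their way on the mean; its class, 43 steps computed alike, has a median of 50%, with eight of ten from 49% to 50%: this step lies over the upper end of that span. Up to a reaction energy of -10.3 kcal/mol, their median, these steps make up the more downhill half, with saddle points at a median of 49%; the other half at 50%: within a point of each other: in this class the two halves do not part; this step is of the less downhill half. The 87 classes computed alike, cut in three by their median reaction energies: in the most downhill third (-107.9 kcal/mol to -31.5 kcal/mol) the classes' saddle points lie at a median of 27%, in the middle third at 39%, in the third at the uphill end (-9.5 kcal/mol to +39.7 kcal/mol) at 51%; this step's class, at -10.3 kcal/mol, is of the middle third; for related steps textbooks know this direction, the more downhill the earlier the saddle point, as the Hammond postulate. Eight of ten or more of the steps of this step's class keep within one point of its median; allow for as much on a next step of the class.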